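In the acyl azide `CC(C)C[CH2:7][C:4](=O)[N:1]=[N+:9]=[N-:2]`, C4 carries the carbonyl oxygen and stands between two groups: on one side C7, the methylene end of a branched alkyl chain, and on the other the azide chain N1, N9, N2. N1 is the azide nitrogen bonded to C4; N9, in the middle, bears the formal positive charge, and N2, at the end, the formal negative charge. The drawn products `CC(C)C[CH2:7][N:1]=[C:4]=O` and `[N:9]#[N:2]` fix what has to change. C7-C4 breaks, C7-N1 forms and N1-N9 breaks. C4-N1 rises to a double bond and N9-N2 to a triple bond, C4 keeps its oxygen, and N9 and N2 leave as molecular nitrogen.

The drawings leave the energies open. How high is the saddle point of this shift of C7 from C4 to N1? What separates the two sides? And how far does each number differ from one level of theory to another?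

The saddle point and the minima on both sides were optimised at B3LYP-D3(BJ)/def2-SVP. Energies are given in electronic energy at B3LYP-D3(BJ)/def2-SVP in the gas phase, unless something else is named, and a barrier is counted from the reactant at its lowest located minimum. For the shift itself, the calculation finds a barrier of 35.3 kcal/mol in electronic energy above the reactant at its lowest located minimum at B3LYP-D3(BJ)/def2-SVP in the gas phase. Beside it stands a -43.5 kcal/mol reaction energy in electronic energy between the separate, relaxed molecules of the two sides at B3LYP-D3(BJ)/def2-SVP in the gas phase.

The other levels are single points on those same geometries. What does the barrier come to at the next of them? Single-point energies of the saddle point and the reactant yield a barrier of 34.9 kcal/mol in electronic energy above the reactant at its lowest located minimum at PBE0-D3(BJ)/def2-TZVP//B3LYP-D3(BJ)/def2-SVP in the gas phase. The two sides of the reaction stand at a -42.9 kcal/mol reaction energy in electronic energy between the separate, relaxed molecules of the two sides at PBE0-D3(BJ)/def2-TZVP//B3LYP-D3(BJ)/def2-SVP in the gas phase. Set against the level of the geometry, in electronic energy in the gas phase, the change from B3LYP-D3(BJ)/def2-SVP to PBE0-D3(BJ)/def2-TZVP//B3LYP-D3(BJ)/def2-SVP moves the barrier, counted from the reactant at its lowest located minimum, by 0.4 kcal/mol, which counts as about the same.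

One further level remains. Here the saddle point comes out with a barrier of 31.0 kcal/mol in electronic energy above the reactant at its lowest located minimum at ωB97X-D/6-311+G(d,p)//B3LYP-D3(BJ)/def2-SVP in the gas phase. For the two sides, the single points yield a -50.4 kcal/mol reaction energy in electronic energy between the separate, relaxed molecules of the two sides at ωB97X-D/6-311+G(d,p)//B3LYP-D3(BJ)/def2-SVP in the gas phase. Set once more against the level of the geometry, in electronic energy in the gas phase, the change from B3LYP-D3(BJ)/def2-SVP to ωB97X-D/6-311+G(d,p)//B3LYP-D3(BJ)/def2-SVP lowers the barrier, counted from the reactant at its lowest located minimum, by 4.3 kcal/mol.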